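`[N-:9]=[N+:3]=[O:5].COC(=O)[C:1]1=[CH:4]C(=O)C=CC1=O`

Two bonds have to be made in this cycloaddition, O5-C1 and N9-C4, and none has to be broken outright. The three-atom partner `[N-:9]=[N+:3]=[O:5]` offers its terminal atoms, N9 at one end and O5 at the other, with N3 between them. The second partner is the quinone `COC(=O)[C:1]1=[CH:4]C(=O)C=CC1=O`. Its reacting double bond joins C1, which carries the methyl ester group, to C4, which carries a hydrogen. In the product `COC(=O)[C@:1]12C(=O)C=CC(=O)[C@H:4]1[N:9]=[N:3][O:5]2` the atoms C1, C4, N9, N3 and O5 make up a new five-membered ring fused to the six-membered carbocycle. The bond C1-C4 drops to a single bond, and so does O5-N3. The drawn structures fix the connectivity and the stereochemistry of the ring fusion, and nothing beyond that.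

Three questions remain open for the calculation. Where along the path does the transition state lie? How far has each of the two new bonds come there? How high is the barrier?

A convention for the bonding comes in at this point: bond orders are Wiberg bond orders in the IAO basis. The energies need their own convention: barriers are counted from the complex of the two partners; unless something else is named they are given in electronic energy, in the gas phase, at B3LYP-D3(BJ)/def2-SVP.

The reacting atoms form a ring of five atoms at the transition state, with a carbonyl group in the s-cis arrangement relative to the reacting double bond beside it. As to the form of the path, the path has a single stage. The place to look at next is the top of the profile, where the two contacts between the partners can be set side by side. In the computed profile, at 51% of the stretch of the path in which the bonds change the electronic energy at B3LYP-D3(BJ)/def2-SVP in the gas phase is 31.3 kcal/mol above the complex of the two partners, with O5-C1 at 2.07 Å (bond order 0.34), N9-C4 at 1.85 Å (0.53). On the location of the saddle point, judged by how far the bond changes have come, the transition state is central. The comparison of the two contacts at this geometry is given directly: N9-C4 is further along than O5-C1 at the transition state.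

A further measure of each bond's progress is the position at which its change reaches the midpoint. For the carbon-nitrogen contact, N9-C4 reaches half of its change at 47% of the stretch of the path in which the bonds change. For the carbon-oxygen contact, O5-C1 reaches half of its change at 63% of that stretch.

The height of the profile can now be stated. The geometry-level treatment yields a barrier of 31.3 kcal/mol in electronic energy above the complex of the two partners at B3LYP-D3(BJ)/def2-SVP in the gas phase. A single-point evaluation on the same geometries returns a barrier of 34.7 kcal/mol in electronic energy above the complex of the two partners at ωB97M-V/def2-TZVP//B3LYP-D3(BJ)/def2-SVP in the gas phase. These are electronic energies of one path for one pair of partners, and this discussion claims nothing about rates.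

What remains is the product end of the stretch, where the quantities of interest are the lengths and bond orders of the two ring-closing bonds and the energy at that place. There, at 100% of the stretch of the path in which the bonds change the electronic energy at B3LYP-D3(BJ)/def2-SVP in the gas phase is 14.6 kcal/mol above the complex of the two partners, with O5-C1 at 1.52 Å (bond order 0.85), N9-C4 at 1.50 Å (0.94).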